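In the nitrone `[CH2:2]=[N+:4]([O-:1])c1ccccc1`, N4 bears a phenyl ring and holds the formal positive charge. It is joined by a double bond to C2, a methylene end with two hydrogens and no further group, and by a single bond to O1, which holds the formal negative charge and has no other neighbour. The alkyne `[CH:8]#[C:5]C1OCCO1` has a triple bond between C5 and C8. C8 is the terminal carbon and carries one hydrogen; C5 carries a dioxolane ring through the ring carbon that stands between its two oxygens. C2, N4 and O1 form a chain of three atoms with C2 and O1 at its ends; the alkyne offers C5 and C8 to these ends. The step as drawn is `c1ccc([N+:4](=[CH2:2])[O-:1])cc1.C1COC([C:5]#[CH:8])O1>>c1ccc([N:4]2[CH2:2][CH:8]=[C:5](C3OCCO3)[O:1]2)cc1`. As drawn, from left to right, this step is a 1,3-dipolar cycloaddition of a nitrone to an alkyne. Two bonds form: C2-C8 joins the methylene end to the terminal alkyne carbon, and O1-C5 joins the oxygen to the carbon that bears the dioxolane ring. C2-N4 drops to a single bond, and C8-C5 remains in the new ring as a double bond. C2, N4, O1, C5 and C8 make up that ring, with the phenyl ring on N4, the dioxolane ring on C5 and one hydrogen on C8.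

Two conventions apply from here on. What follows is electronic energy at B3LYP-D3(BJ)/def2-SVP in the gas phase, with each barrier counted from the complex of the two partners, wherever nothing else is named. In addition, by bond order is meant the Wiberg bond order in the IAO basis, by charge the IAO charge. The pairs to watch are C2 with C8 and O1 with C5. Once 25% of the stretch of the path in which the bonds change lies behind, the electronic energy at B3LYP-D3(BJ)/def2-SVP in the gas phase has come to 8.0 kcal/mol above the complex of the two partners; C2-C8 measures 2.40 Å (bond order 0.18), O1-C5 measures 2.29 Å (0.15). Where does the transition state lie? The transition state lies at 38% of the stretch of the path in which the bonds change. How high is it? The calculation gives a 9.5 kcal/mol barrier at B3LYP-D3(BJ)/def2-SVP in the gas phase, in electronic energy, above the complex of the two partners, and beside it stands a 12.6 kcal/mol barrier at ωB97M-V/def2-TZVP//B3LYP-D3(BJ)/def2-SVP in the gas phase, in electronic energy, above the complex of the two partners. How far have the two forming bonds come at the transition state? At the transition state the two forming bonds stand, on average, at 28% of their change in bond order; under 40% counts as early and over 60% as late, so it is early; the per cent of the stretch measures something else, the place on the way. Along the path the bonds change in one stage. The same pair of bonds, C2-C8 and O1-C5, is the next place to look. Once 73% of the stretch of the path in which the bonds change lies behind, the electronic energy at B3LYP-D3(BJ)/def2-SVP in the gas phase has come to 10.5 kcal/mol below the complex of the two partners; C2-C8 measures 1.76 Å (bond order 0.83), O1-C5 measures 1.81 Å (0.68). At 73% of that stretch the path is not yet at its end: the energy there lies 39.8 kcal/mol above the minimum at the product end of the path. Over the whole step, the calculation comes to a reaction energy of -50.3 kcal/mol at B3LYP-D3(BJ)/def2-SVP in the gas phase, in electronic energy, between the minima at the two ends of the path.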